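`CC(=O)O[C:1](=[CH2:7])[CH2:6][N+:8](C)(C)[O-:3]>>CC(=O)O[C:1]([CH2:7][O:3][N:8](C)C)=[CH2:6]`

`CCC(=O)[C:1](=[CH2:7])[CH2:6][N+:8](C)(C)[O-:3]>>CCC(=O)[C:1]([CH2:7][O:3][N:8](C)C)=[CH2:6]`

As drawn, from left to right, either reaction is a [2,3]-Meisenheimer rearrangement of an allylic amine oxide.

The acetoxy member and the propanoyl member differ at one place, the group on C1. In the acetoxy member an ester oxygen is bonded to C1, and that oxygen carries the acetyl part. In the propanoyl member a ketone carbonyl carbon is bonded to C1, and that carbon also bears an ethyl group. Everything else is shared. Each molecule has a three-carbon chain, C7, C1 and C6, with a double bond between C7 and C1. C6 is bonded to N8, a nitrogen with two methyl groups and a positive formal charge, and N8 carries O3, an oxygen with a negative formal charge. In both members C7-O3 forms and C6-N8 breaks, while C1-C6 rises to a double bond and C7-C1 drops to a single bond. The changed group stays on C1 throughout. C1 gains and loses no neighbour of its own; it stands directly next to C6 and C7, the two carbons that do. Each product is a neutral molecule with a terminal double bond between C1 and C6, and a chain from C7 through O3 to N8, which keeps its two methyl groups.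

Both members' barriers are counted from the reactant at its lowest located minimum; gaps of 1.0 kcal/mol or less are left uncalled; the geometries come from B3LYP-D3(BJ)/def2-SVP for both levels; electronic energy and the gas phase apply to every barrier here.

At B3LYP-D3(BJ)/def2-SVP, the acetoxy member has a barrier of 15.7 kcal/mol and the propanoyl member one of 10.0 kcal/mol; the gap is 5.7 kcal/mol, and the lower barrier is the propanoyl member's.

The barriers at B3LYP-D3(BJ)/def2-TZVP are 17.4 kcal/mol for the acetoxy member and 12.0 kcal/mol for the propanoyl member: the propanoyl member has the lower barrier, by 5.4 kcal/mol.

Set against B3LYP-D3(BJ)/def2-SVP, B3LYP-D3(BJ)/def2-TZVP moves the acetoxy member's barrier by +1.7 kcal/mol and the propanoyl member's by +2.0 kcal/mol; with its sign, as the propanoyl member's barrier less the acetoxy member's, the gap reads -5.7 kcal/mol and then -5.4 kcal/mol: a move of 0.3 kcal/mol.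

Over 196 counted pairs, made of 103 reactions of this class, a single barrier moves by a median of 2.4 kcal/mol, the gap of a pair by a median of 0.5 kcal/mol, signs left aside; eight of ten gaps stay within 1.2 kcal/mol; 110 of the pairs have a gap that is called at B3LYP-D3(BJ)/def2-SVP: at B3LYP-D3(BJ)/def2-TZVP the order is kept in 96 of these, turned round in none and too close to call in 14; this pair is among those counted.

If a further pair of this class is in question, the gap at B3LYP-D3(BJ)/def2-TZVP is estimated as the gap at B3LYP-D3(BJ)/def2-SVP, plus or minus 1.2 kcal/mol in eight cases of ten; the barriers themselves move at least twice as far: 2.4 kcal/mol in the median against 0.5 kcal/mol; the 1.2 kcal/mol comes from the spread of the gaps' moves and says nothing of the error of either level.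

Here the gap moves by 0.3 kcal/mol, which is within the allowance of 1.2 kcal/mol; the order of the two holds, with the propanoyl member the lower at B3LYP-D3(BJ)/def2-SVP as at B3LYP-D3(BJ)/def2-TZVP.

How often such an estimate holds was counted on some computed cases of the class; for further cases it may hold less often.

On the same geometries the more reliable ωB97M-V/def2-TZVP gives barriers of 27.2 kcal/mol for the acetoxy member and 17.3 kcal/mol for the propanoyl member.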